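Which bonds have to be broken and which have to be made when this molecule comes apart: `CC(=O)N(C)[C@@H:3]1[CH2:8][C@H:1]2[CH:7]=[CH:5][C@@H:9]1[CH:4]=[CH:10]2>>CC(=O)N(C)[CH:3]=[CH2:8].[cH:1]1[cH:7][cH:5][cH:9][cH:4][cH:10]1`?

The step drawn here, read from left to right, is a retro-Diels-Alder loss of an alkene from a bicyclooctadiene to an arene.

Let us go through the bonds patiently, with the labels beside you. C1-C8 and C9-C3 are the two bonds that have to break, and both are single bonds as drawn. No pair of atoms that stands apart in the reactant ends up bonded in the products: what has to be made is multiple-bond character between atoms that are already joined. C3-C8 rises to a double bond. C1-C7, C1-C10, C5-C9 and C9-C4 are single as drawn in the reactant and gain double-bond character. C7-C5 and C4-C10 are the two carbon-carbon double bonds of the reactant.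

Now the molecule that carries these bonds. C1 and C9 are its two bridgeheads, and each bears one hydrogen. Three two-carbon bridges join them. One is the saturated bridge of C8 and C3, and the other two are the alkene bridges C7-C5 and C10-C4, whose four carbons bear one hydrogen each. C8 is a methylene group bonded to C1. C3 is bonded to C9 and bears one hydrogen and a nitrogen, and that nitrogen carries a methyl group and an acetyl group. The drawing marks stereocentres at C1, C3 and C9.

What is new in the products is a benzene ring, closed from C1, C7, C5, C9, C4 and C10, with C7-C5 and C4-C10 drawn as ring bonds of the same kind as the other four, and a separate alkene, in which C3 keeps its nitrogen and hydrogen and C8 is a methylene end.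

Both barriers are electronic energies in the gas phase, counted from the reactant at its lowest located minimum, on geometries from B3LYP-D3(BJ)/def2-SVP.

This step's barrier reads 25.6 kcal/mol at B3LYP-D3(BJ)/def2-SVP and 23.5 kcal/mol at B3LYP-D3(BJ)/def2-TZVP, a move by -2.1 kcal/mol.

Of its class 112 steps are computed alike: for them that move has a median of -2.5 kcal/mol, and eight of ten lie between -2.8 kcal/mol and -2.1 kcal/mol: this step lies at the upper edge of that span.

In eight of ten or more of these steps the class's median, added to the barrier at B3LYP-D3(BJ)/def2-SVP, gave the barrier at B3LYP-D3(BJ)/def2-TZVP to within 0.4 kcal/mol: on a next step of the class computed alike allow for that much.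

This step's own sum, 23.1 kcal/mol, misses its barrier at B3LYP-D3(BJ)/def2-TZVP by 0.4 kcal/mol: within the allowance; without the median added the miss is 2.1 kcal/mol; this step is itself among the 112 steps counted. B3LYP-D3(BJ)/def2-TZVP puts this step's barrier too low: on the same geometries ωB97M-V/def2-TZVP gives 32.9 kcal/mol.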